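Exam question: trace the step `CC[N+:1](=[CH2:9])[O-:3].C[C:7](C)=[CH:4]C(=O)C(F)(F)F>>CC[N:1]1[CH2:9][C:7](C)(C)[C@@H:4](C(=O)C(F)(F)F)[O:3]1` along its path from the reactant end to the product end, and state where the transition state lies and in what sequence the new bonds arise.

At the reactant end stand two separate molecules. One is `CC[N+:1](=[CH2:9])[O-:3]`: N1 carries an ethyl group, a double bond to the methylene carbon C9 and a single bond to O3; N1 bears the positive formal charge and O3 the negative one. The other is `C[C:7](C)=[CH:4]C(=O)C(F)(F)F`: C7 carries two methyl groups, C4 carries one hydrogen and the trifluoroacetyl group, and the two are joined by a double bond.

The step drawn here, read from left to right, is a 1,3-dipolar cycloaddition of a nitrone to an alkene.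

As drawn, `CC[N:1]1[CH2:9][C:7](C)(C)[C@@H:4](C(=O)C(F)(F)F)[O:3]1` has a five-membered ring made of N1, C9, C7, C4 and O3. The trifluoroacetyl group stays on C4, the two methyl groups stay on C7, and the ethyl group stays on N1. Two bonds form, C9-C7 and O3-C4. C9-N1 drops to a single bond, and C7-C4 drops to a single bond. The drawn product carries no formal charge on N1 or O3. The transition state on this path is exo, with the carbonyl of the trifluoroacetyl group s-cis to the reacting C7-C4 double bond.

For what comes next, unless something else is named, barriers are counted from the complex of the two partners and given in electronic energy, in the gas phase, at B3LYP-D3(BJ)/def2-SVP. Likewise, charges are IAO charges and bond orders are Wiberg bond orders in the IAO basis.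

The atom pairs to watch are C9 with C7 and O3 with C4. 1% into the stretch of the path in which the bonds change, the electronic energy at B3LYP-D3(BJ)/def2-SVP in the gas phase stands at 7.4 kcal/mol above the complex of the two partners; C9-C7 is 2.62 Å long (bond order 0.07), O3-C4 is 2.63 Å long (0.04).

Where does the transition state lie? The transition state is reached at 37% of the stretch of the path in which the bonds change. The calculation gives a barrier that comes to 16.9 kcal/mol in electronic energy above the complex of the two partners at B3LYP-D3(BJ)/def2-SVP in the gas phase. Beside it stands a barrier that comes to 20.1 kcal/mol in electronic energy above the complex of the two partners at ωB97M-V/def2-TZVP//B3LYP-D3(BJ)/def2-SVP in the gas phase.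

How far have C9-C7 and O3-C4 come at that point, taken over both? At the transition state the two forming bonds stand, on average, at 38% of their change in bond order; under 40% counts as early and over 60% as late, so it is early; the per cent of the stretch measures something else, the place on the way. Which of the two new bonds has come further there? At the transition state, C9-C7 is further along than O3-C4.

And do C9-C7 and O3-C4 change together or one after the other? Along the path C9-C7 changes before O3-C4. The path has a single stage.

Where along the stretch does each bond reach the middle of its change? C9-C7 has made half of its change by 36% of the stretch of the path in which the bonds change, and O3-C4 has made half of its change by 69% of that stretch.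

Now the atoms to look at are O3 and C4 once more, with C9 and C7 beside them. 74% into the stretch of the path in which the bonds change, the electronic energy at B3LYP-D3(BJ)/def2-SVP in the gas phase stands at 11.8 kcal/mol above the complex of the two partners; C9-C7 is 1.61 Å long (bond order 0.87), O3-C4 is 1.96 Å long (0.55).

Finally, the point at 74% of that stretch is not the path's end: its energy stands 24.1 kcal/mol above the minimum at the product end of the path. In the calculation the step has a reaction energy that comes to -12.3 kcal/mol in electronic energy between the minima at the two ends of the path at B3LYP-D3(BJ)/def2-SVP in the gas phase.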